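How high is the barrier of this step, and what happens to that number when the kind of energy or the method is swapped?

Look at the drawing first: `[CH2:4]=[N+:2]=[N-:7].CC(=O)c1ccc([C:9]#[CH:1])cc1>>CC(=O)c1ccc([C:9]2=[CH:1][N:7]=[N:2][CH2:4]2)cc1`. C4 is a methylene end with two hydrogens, bonded to N2, and N2 is bonded to the terminal N7. In the alkyne, C1 carries one hydrogen and C9 carries the benzene ring. That ring has an acetyl group in the para position. Two bonds form, C4-C9 and N7-C1. The product contains a ring of five atoms.

The step drawn here, read from left to right, is a 1,3-dipolar cycloaddition of a diazo compound to an alkyne.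

The forecaster reasoned that the acetyl group would lower the energy of the alkyne's empty orbital. The forecaster pictured the filled orbital of the dipole meeting that empty orbital. It expected a barrier below that of an unactivated alkyne. The forecaster reasoned that the reaction should be strongly exothermic, since a triple bond and the cumulated dipole would be replaced by two new sigma bonds and a conjugated ring.

Now to the height itself. Unless something else is named, an energy here is an electronic energy at ωB97M-V/def2-TZVP on geometries from B3LYP-D3(BJ)/def2-SVP in the gas phase and a barrier is counted from the separated molecules. The calculation arrives at a barrier of 17.1 kcal/mol at ωB97M-V/def2-TZVP//B3LYP-D3(BJ)/def2-SVP in the gas phase, in electronic energy, above the separated molecules. On the height of this climb, the blind forecast of 12.0 kcal/mol for the barrier in electronic energy above the separated molecules at ωB97M-V/def2-TZVP//B3LYP-D3(BJ)/def2-SVP in the gas phase turned out 5.1 kcal/mol too low.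

That is the bare electronic energy, so let us go through the other kinds one at a time. Zero-point energy is the vibrational energy that a molecule keeps even at absolute zero. With that term included, the step shows a barrier of 18.4 kcal/mol at ωB97M-V/def2-TZVP//B3LYP-D3(BJ)/def2-SVP in the gas phase, in electronic energy with zero-point energy, above the separated molecules. Next comes a barrier of 17.8 kcal/mol at ωB97M-V/def2-TZVP//B3LYP-D3(BJ)/def2-SVP in the gas phase, in enthalpy, above the separated molecules. Turning to free energy, we meet a barrier of 29.0 kcal/mol at ωB97M-V/def2-TZVP//B3LYP-D3(BJ)/def2-SVP in the gas phase, in free energy (harmonic, 1 atm), above the separated molecules. A change of standard state gives a barrier of 27.1 kcal/mol at ωB97M-V/def2-TZVP//B3LYP-D3(BJ)/def2-SVP in the gas phase, in free energy (harmonic, 1 M), above the separated molecules. The other treatment of the low modes gives a barrier of 30.0 kcal/mol at ωB97M-V/def2-TZVP//B3LYP-D3(BJ)/def2-SVP in the gas phase, in free energy (low modes after Grimme, 1 atm), above the separated molecules. Its counterpart for the other standard state is a barrier of 28.1 kcal/mol at ωB97M-V/def2-TZVP//B3LYP-D3(BJ)/def2-SVP in the gas phase, in free energy (low modes after Grimme, 1 M), above the separated molecules.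

What happens when the method alone is swapped? Level after level on the same structures (the saddle point and the minima on both sides, from B3LYP-D3(BJ)/def2-SVP), the barrier in electronic energy above the separated molecules in the gas phase reads 14.2 kcal/mol at B3LYP-D3(BJ)/def2-SVP, 18.0 kcal/mol at B3LYP/6-31G(d), 13.0 kcal/mol at PBE0-D3(BJ)/def2-SVP, 16.8 kcal/mol at ωB97X-D/def2-SVP and 17.1 kcal/mol at ωB97M-V/def2-TZVP. Taking the shifts one by one, in electronic energy in the gas phase, the change from B3LYP-D3(BJ)/def2-SVP to B3LYP/6-31G(d)//B3LYP-D3(BJ)/def2-SVP raises the barrier, counted from the separated molecules, by 3.8 kcal/mol. Next, in electronic energy in the gas phase, the change from B3LYP-D3(BJ)/def2-SVP to PBE0-D3(BJ)/def2-SVP//B3LYP-D3(BJ)/def2-SVP lowers the barrier, counted from the separated molecules, by 1.2 kcal/mol. Finally, in electronic energy in the gas phase, the change from B3LYP-D3(BJ)/def2-SVP to ωB97X-D/def2-SVP//B3LYP-D3(BJ)/def2-SVP raises the barrier, counted from the separated molecules, by 2.6 kcal/mol.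

Where does the step lead? The path ends with a reaction energy of -53.7 kcal/mol at ωB97M-V/def2-TZVP//B3LYP-D3(BJ)/def2-SVP in the gas phase, in electronic energy, between the minima at the two ends of the path. The same ends carry a reaction energy of -51.2 kcal/mol at B3LYP-D3(BJ)/def2-SVP in the gas phase, in electronic energy, between the minima at the two ends of the path. The calculation also holds a reaction energy of -56.4 kcal/mol at ωB97M-V/def2-TZVP//B3LYP-D3(BJ)/def2-SVP in the gas phase, in electronic energy, between the separate, relaxed molecules of the two sides. The blind forecast of -45.0 kcal/mol for the reaction energy in electronic energy between the separate, relaxed molecules of the two sides at ωB97M-V/def2-TZVP//B3LYP-D3(BJ)/def2-SVP in the gas phase turned out 11.4 kcal/mol too high.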